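What could the forecaster see, and what was hidden from it? It saw the two drawn structures, `C[C:2](C)([OH:6])/[C:1](O)=[CH:3]/N` and `CC(C)=C(O)[C@@H](N)O`, the bonds that change, the method and the medium. It saw no energy, no length and no bond order of the calculation.

The structures themselves say this. In the reactant the hydroxyl oxygen O6 is bonded to C2, a carbon that also bears two methyl groups. C2 is joined to C1, which carries a hydroxyl group of its own, and C1 is doubly bonded to C3, the carbon with the amino group. In the product O6 is bonded to C3. Along the way C2-O6 breaks and C3-O6 forms, C1-C3 drops to a single bond and C2-C1 rises to a double bond. The reacting atoms C1, C2, C3 and O6 make a ring of four atoms at the transition state.

How high would the barrier be? The forecaster reasoned that a shift of an oxygen atom across three carbons has weak orbital overlap in the bridged arrangement. It expected the charges to separate at the saddle point, with negative charge on the oxygen and positive charge on the three carbons. The forecaster thought that the amino group, the hydroxyl group on C1 and the two methyl groups would stabilise that positive charge, though it was probably mistaken about the hydroxyl group, which sits on the middle carbon of the three and can do little for the charge by resonance. With nothing outside the molecule to support the separating charges, it still expected a high barrier.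

How long would the two contacts to oxygen be? The forecaster expected both to be long and nearly equal, since it thought both ends of the carbon chain were stabilised. It guessed the breaking bond to be the shorter of the two, because the tertiary carbon should grip the oxygen more tightly and the new bond should develop more slowly. From two roughly symmetric distances the forecaster concluded that the transition state would be central.

What has to be known first is the geometry. The breaking bond starts from a C2-O6 distance of 1.42 Å at the reactant end of the path, and the optimised saddle point has a C2-O6 distance of 2.25 Å at the transition state. On this bond, the forecast of 2.05 Å for C2-O6 was 0.20 Å too short. The new bond shows a C3-O6 distance of 2.26 Å and ends as a C3-O6 distance of 1.43 Å at the product end of the path. The blind forecast of 2.15 Å for C3-O6 at the transition state was 0.11 Å too short, which counts as a hit.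

Lengths alone do not tell how much bonding is left, and for that a convention is needed: by bond order is meant the Wiberg bond order in the IAO basis, by charge the IAO charge, at B3LYP-D3(BJ)/def2-SVP. The saddle point keeps a C2-O6 bond order of 0.28 at the transition state and has a C3-O6 bond order of 0.28. Counted as progress, C2-O6 has covered 72% of the way to its product bond order, while C3-O6 has covered 30% of the way to its product bond order. The mean of the two is the next thing to ask for: on average the two forming and breaking bonds stand at 51% of their change in bond order. As to where the saddle point lies on the path, the blind forecast that the transition state would be central holds: the saddle point is central.

Where does the charge go meanwhile? The oxygen carries -0.54 e on O6 at the reactant end of the path and -0.82 e on O6 at the transition state. The carbon that receives it has -0.07 e on C3 at the reactant end of the path and 0.10 e on C3 at the transition state.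

Only now the energies, and their convention comes with them: the level is M06-2X/def2-TZVP//B3LYP-D3(BJ)/def2-SVP in the gas phase and the energies are given in electronic energy, unless something else is named; a barrier is counted from the minimum at the reactant end of the path. The two minima are separated by a 2.0 kcal/mol reaction energy in electronic energy between the minima at the two ends of the path at M06-2X/def2-TZVP//B3LYP-D3(BJ)/def2-SVP in the gas phase. How much does the height depend on the method? One answer is a barrier in electronic energy above the minimum at the reactant end of the path at B3LYP-D3(BJ)/def2-SVP in the gas phase that comes to 57.1 kcal/mol. A second is a barrier in electronic energy above the minimum at the reactant end of the path at ωB97M-V/def2-TZVP//B3LYP-D3(BJ)/def2-SVP in the gas phase that comes to 56.9 kcal/mol. The third method yields a barrier in electronic energy above the minimum at the reactant end of the path at M06-2X/def2-TZVP//B3LYP-D3(BJ)/def2-SVP in the gas phase that comes to 61.0 kcal/mol. Set against that number, the blind forecast of 40.0 kcal/mol for the barrier in electronic energy above the minimum at the reactant end of the path at M06-2X/def2-TZVP//B3LYP-D3(BJ)/def2-SVP in the gas phase was 21.0 kcal/mol too low.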